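`C[C:3](C)=[O+:1][O-:5].FC(F)C[OH:8]`

C3-O8 and O5-H8 have to form, and O8-H8 has to break. Two bonds form and one breaks, then, and H8 is the atom that changes partners, from O8 to O5.

The reaction as drawn is `C[C:3](C)=[O+:1][O-:5].FC(F)C[OH:8]>>C[C:3](C)([O:1][OH:5])[O:8]CC(F)F`. As drawn, from left to right, this step is a gas-phase addition of the O-H bond of a single water or alcohol molecule across a carbonyl oxide.

On the left stands `C[C:3](C)=[O+:1][O-:5]`. Its C3 carries two methyl groups and a double bond to O1. O1 is drawn with a plus sign and a single bond to O5, and O5 is drawn with a minus sign. Beside it stands the alcohol `[OH:8]CC(F)F`, in which O8 is bonded to H8 and to a methylene group, and that methylene group is joined to a carbon with two fluorine atoms and one hydrogen. On the right, in `C[C:3](C)([O:1][OH:5])[O:8]CC(F)F`, C3 carries the two methyl groups, O1 and O8, all by single bonds. O1 stays bonded to O5, and O5 now carries the former H8. C3-O1 drops to a single bond, and both signs are gone. The two fluorine atoms and the methyl groups take part in none of the drawn bond changes.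

Two conventions are needed for the path. Unless something else is named, an energy here is an electronic energy at B3LYP-D3(BJ)/def2-SVP in the gas phase, and a barrier is counted from the complex of the two partners. Charges are IAO charges and bond orders are Wiberg bond orders in the IAO basis. The atoms to watch along it are H8, O5, O8 and C3. In the calculation, at 25% of the stretch of the path in which the bonds change the electronic energy at B3LYP-D3(BJ)/def2-SVP in the gas phase is 11.1 kcal/mol above the complex of the two partners, with C3-O8 at 2.15 Å (bond order 0.22), O5-H8 at 1.37 Å (0.32), O8-H8 at 1.09 Å (0.57).

Where does the transition state lie? The transition state lies at 29% of the stretch of the path in which the bonds change.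

How high is it? The calculation gives a barrier of 11.4 kcal/mol in electronic energy above the complex of the two partners at B3LYP-D3(BJ)/def2-SVP in the gas phase. Beside it stands a barrier of 11.9 kcal/mol in electronic energy above the complex of the two partners at ωB97M-V/def2-TZVP//B3LYP-D3(BJ)/def2-SVP in the gas phase.

How far have the bond changes come at that point? Judged by how far the bond changes have come at the transition state, 33% on average (under 40% early, over 60% late), the transition state is early; the per cent of the stretch says where it lies on the way, which is another measure.

How do O5-H8, O8-H8 and C3-O8 stand against one another there? At the transition state, O5-H8 and O8-H8 are about equally far along, and at the transition state, O8-H8 and C3-O8 are about equally far along.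

Then C3-O8 and O8-H8 are the bonds to look at. In the computed path, at 97% of the stretch of the path in which the bonds change the electronic energy at B3LYP-D3(BJ)/def2-SVP in the gas phase is 16.3 kcal/mol below the complex of the two partners, with C3-O8 at 1.46 Å (bond order 0.89), O5-H8 at 0.98 Å (0.81), O8-H8 at 1.87 Å (0.06).

At 97% of that stretch the path is not yet at its end: the energy there lies 4.6 kcal/mol above the minimum at the product end of the path. The step has a reaction energy of -20.9 kcal/mol in electronic energy between the minima at the two ends of the path at B3LYP-D3(BJ)/def2-SVP in the gas phase.

Do O5-H8 and O8-H8 change together, or one after the other? Along the path O5-H8 and O8-H8 change together.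

And where does each of the three drawn bonds reach the middle of its change? O5-H8 reaches half of its change at 32% of the stretch of the path in which the bonds change, O8-H8 reaches half of its change at 33% of that stretch, and C3-O8 reaches half of its change at 43% of that stretch.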